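Consider the rearrangement `C/[CH:8]=[C:4](/O)[C@@H:7](C)[CH:6]=O>>C[C@@H:8]([CH:6]=O)/[C:4](O)=[CH:7]/C`, in which a formyl group changes its place on a three-carbon chain. How high is the barrier, and how long are the forming bond C6-C8 and the breaking bond C7-C6 at the transition state? As to the convention, energies are given in electronic energy at B3LYP-D3/TZVP in the gas phase, unless something else is named, and a barrier is counted from the reactant as the data set optimised it on its own. The energies are the RGD1 data set's own, at B3LYP-D3/TZVP; the set assigned the saddle point to this reaction with a trained classifier and reports no path followed from it at a DFT level; bond orders and charges are ours, at B3LYP-D3(BJ)/def2-SVP on the data set's geometries.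

Which bonds change? In the reactant the formyl carbon C6 is bonded to C7, a saturated carbon that also bears a methyl group and a hydrogen. C7 is bonded to C4, which bears the hydroxyl group, and C4 is doubly bonded to C8. In the product C6 is bonded to C8. C7-C6 breaks and C6-C8 forms. C7-C4 rises to a double bond, and C4-C8 drops to a single bond. The hydroxyl group stays on C4 on both sides.

What kind of transition state is this? The reacting atoms C6, C7, C4 and C8 form a ring of four atoms, with C6 held between the two outer carbons of the chain.

How do the two sides compare? C7 and C8 each bear one methyl group and one hydrogen, and the product differs from the reactant only in the geometry drawn at the double bond. The calculation gives a reaction energy of 1.2 kcal/mol in electronic energy at B3LYP-D3/TZVP in the gas phase (between the molecules of the two sides, each as the data set optimised it on its own).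

How high would one put the barrier from the structures alone? The forecaster reasoned that such a shift of a carbon group in a single event would be orbitally disfavoured, so the barrier should be high. It reasoned further that the carbonyl of the formyl group would take up electron density while the hydroxyl on C4 would push density into the three-carbon unit, and that this should make the shift cheaper than that of a plain alkyl group.

For this case the calculation gives a 51.8 kcal/mol barrier in electronic energy at B3LYP-D3/TZVP in the gas phase (above the reactant as the data set optimised it on its own). On the height of the climb, the blind forecast of 38.0 kcal/mol for the barrier in electronic energy at B3LYP-D3/TZVP in the gas phase (above the reactant as the data set optimised it on its own) came out 13.8 kcal/mol too low. For the way back the calculation gives a reverse barrier of 50.5 kcal/mol in electronic energy at B3LYP-D3/TZVP in the gas phase (above the product as the data set optimised it on its own).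

How long are the two partial bonds? The forecaster argued that the two chain ends are electronically alike, so C6 should stand about equally distant from both. The forecaster thought that the methyl group on C7 might keep the breaking bond a touch shorter than the forming one. It reasoned that the migrating carbon would be only weakly held at the saddle point, so both contacts should be stretched beyond a normal single bond.

The saddle point of the calculation shows C6-C8 at 1.97 Å and C7-C6 at 1.96 Å at the transition state. On the forming bond, the forecast of 2.25 Å for C6-C8 came out 0.28 Å too long. On the breaking bond, the forecast of 2.20 Å for C7-C6 came out 0.24 Å too long.

How far has each bond come? Here by bond order is meant the Wiberg bond order in the IAO basis, by charge the IAO charge, at B3LYP-D3(BJ)/def2-SVP on the data set's geometries. The calculation gives a bond order of 0.49 for C6-C8 at the transition state and a bond order of 0.50 for C7-C6. On which is further along: C7-C6 and C6-C8 are about equally far along at the transition state. The two chain bonds show a bond order of 1.21 for C7-C4 at the transition state and a bond order of 1.21 for C4-C8.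

Where does the charge sit in the four-membered ring? The calculation finds C6 with a charge of 0.23 e, C7 with a charge of -0.24 e and C8 with a charge of -0.21 e.

The answer: a barrier of 51.8 kcal/mol in electronic energy at B3LYP-D3/TZVP in the gas phase (above the reactant as the data set optimised it on its own); C6-C8 at 1.97 Å and C7-C6 at 1.96 Å at the transition state.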